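The groups beside the metal come first, in this step: `[Rh+2:5]<-1<-2<-3<-4([O:1]C(C)=[O:2])(<-[cH]5[cH]4[cH]1[cH]2[cH-]35)<-[n:4]1c(-c2[cH:3]c(ncc2)N(C)C)cc(-c2ccc(cc2OC)OC)[nH]c1=O>>[Rh+2:5]<-1<-2<-3<-4<-5(<-[cH]6[cH-]2[cH]3[cH]4[cH]65)(<-[O:1]=C([OH:2])C)[c:3]2c(N(C)C)nccc2-c2[n:4]1c(=O)[nH]c(c2)-c1c(cc(OC)cc1)OC` In the starting complex Rh5 bears cyclopentadienyl and acetate, and beside them stands N4, a ring nitrogen of a pyrimidinone whose neighbouring carbon carries a pyridine. Acetate reaches the metal through O1, and O2 is its other oxygen. C3 is a pyridine carbon with H3 on it, lying between the carbon joined to the pyrimidinone and the carbon holding the dimethylamino group. The pyrimidinone also carries a dimethoxyphenyl ring on its far side, away from the metal, and its other ring nitrogen holds a hydrogen that takes no part. The pyridine ring nitrogen stays off the metal in both drawings.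

The step is a carbon-hydrogen cleavage at rhodium in which a bound carboxylate takes the hydrogen. By the drawing, Rh5-C3 and H3-O2 form, and C3-H3 breaks. Geometries and energies come from a neural network potential named OrbMol v2. After the step, the metal, N4, C3 and the two carbons between them make a five-membered ring, and acetic acid stays on rhodium through O1.

The drawing leaves questions open. Does C3 already sit against the metal before the hydrogen leaves? At the start C3 touches Rh5, though no bond is drawn. How does that contact tighten along the path? Rh5-C3 reads 2.16 Å at the saddle, against 2.32 Å in the reactant form and 2.05 Å in the product form. How far has the hydrogen gone at the top? C3-H3 passes from 1.09 Å in the reactant form to 1.33 Å in the transition structure, and at the saddle point H3-O2 is 1.29 Å, in the product form 0.99 Å. Does it travel in line between carbon and oxygen? At the transition state the angle C3-H3-O2 comes to 174°. What becomes of the other atoms on the metal? At the saddle point Rh5-O1 measures 2.09 Å; it is 2.04 Å in the reactant form and 2.15 Å in the product form, and at the saddle point Rh5-N4 stands at 2.06 Å; it is 2.08 Å in the reactant form and 2.06 Å in the product form. Does the new ring already have its final bite at the top? At the transition state the angle N4-Rh5-C3 is 78°, in the product form 78°. How do O1 and C3 sit around the metal there? The angle O1-Rh5-C3 is 95° at the transition state.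

Which form does the count start from? The barrier is counted from the form with a free carboxylate arm, not from the chelate. OrbMol v2 was fitted to ωB97M-V/def2-TZVPD, and a small network trained at that level on similar steps corrected its electronic energies. The complex is a singly charged cation, treated without a counterion. Counting starts at the first minimum, with gas-phase electronic energy. The step faces an activation barrier of 7.3 kcal/mol. The barrier belongs to one starting conformer. The end lies 5.2 kcal/mol below the start. Zero-point energy is not part of the electronic energies, and a hydrogen moves in this step.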